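Student: How high is the barrier when the cyano group of `C=C/C(N)=C(\N)C#N` moves over to the neighbouring carbon, and what does the transition state look like?

Tutor: Let us begin where a forecaster began who had only the drawn structures to go on. To the forecaster this was a shift of the cyano group from one end of a carbon-carbon double bond to the other. The forecaster pictured a bridged arrangement with the cyano carbon sitting above the two carbons that it travels between. The forecaster judged the product to be a charge-separated species with a carbon that lacks its usual number of partners. It reasoned that the cyano group would have to give up its conjugation with the enamine on the way. The forecaster argued that lost conjugation and separated charge should make the barrier high. It reasoned that so costly a product should pull the transition state toward itself, so it expected a late one. The new bond was therefore expected to be close to its final length, and the old bond was expected to be stretched a good way.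

Now read the structures yourself before any number comes in. The labelled reaction is `C=C/[C:7](N)=[C:5](/[C:6]#N)[NH2:4]>>C=C[C:7](N)([C:6]#N)[C-:5]=[NH2+:4]`. In the reactant C6, the carbon of the cyano group, is attached to C5, and C5 also carries the amino nitrogen N4. C7 carries the other amino group and the vinyl group. In the product C6 sits on C7, so C7-C6 forms and C5-C6 breaks. C7-C5 drops to a single bond, while C5-N4 rises to a double bond, which leaves a formal negative charge on C5 and a formal positive charge on N4. At the saddle point C5, C6 and C7 make up a three-membered ring, and N4 stands outside it.

The geometry comes next, starting with the bond that is made. The optimised saddle point has C7-C6 at 1.64 Å at the transition state, to be set beside C7-C6 at 1.49 Å at the product end of the path. On that distance, the blind forecast of 1.72 Å for C7-C6 at the transition state was 0.08 Å too long, which counts as a hit. Turn then to the bond that is given up. It starts as C5-C6 at 1.43 Å at the reactant end of the path, and the saddle point shows C5-C6 at 1.71 Å at the transition state. The forecast of 2.05 Å for C5-C6 was 0.34 Å too long.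

Lengths are one way to ask how far the shift has come, and bond orders are another. A word on definitions: charges are IAO charges and bond orders are Wiberg bond orders in the IAO basis, at B3LYP-D3(BJ)/def2-SVP. In the calculation, C7-C6 stands at 67% of its change in bond order at the transition state, and C5-C6 stands at 50% of its change in bond order. Averaged over the pair, the two forming and breaking bonds have made 59% of their change in bond order on average. The two bonds that only change their order appear as C5-N4 with a bond order of 1.37 and C7-C5 with a bond order of 1.09. As to where the saddle point lies on the way, the blind forecast that the transition state would be late does not hold: this is a central transition state.

That leaves your question about the height. The convention is this: unless something else is named, an energy here is an electronic energy at ωB97M-V/def2-TZVP on geometries from B3LYP-D3(BJ)/def2-SVP in the gas phase, and a barrier is counted from the minimum at the reactant end of the path. For the end of the path the calculation gives a reaction energy of 39.4 kcal/mol in electronic energy between the minima at the two ends of the path at ωB97M-V/def2-TZVP//B3LYP-D3(BJ)/def2-SVP in the gas phase. The climb to the three-membered ring is a barrier in electronic energy above the minimum at the reactant end of the path at ωB97M-V/def2-TZVP//B3LYP-D3(BJ)/def2-SVP in the gas phase that comes to 66.6 kcal/mol. For this height, the blind forecast of 52.0 kcal/mol for the barrier in electronic energy above the minimum at the reactant end of the path at ωB97M-V/def2-TZVP//B3LYP-D3(BJ)/def2-SVP in the gas phase was 14.6 kcal/mol too low.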